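How high is the barrier about the bond between the rings in each of these three molecules? I take the drawings one at a time, and I read before I count anything. The source of structures and energies is the neural network potential OrbMol v2.

I start with compound P, `CCCCn1c2c(OC)ccc[c:5]2[c:4](-[c:1]2[cH:2]ccc3ccc[cH:3][c:7]32)[cH:8]1`. The axis is C1-C4. A naphthalene sits at one end of it, joined through C1, and it carries no other group. An indole sits at the other end, joined through C4, with a butyl chain on its nitrogen and a methoxy group on its benzene ring. Of the four atoms beside the axis of compound P, C2 bears a hydrogen, C7 belongs to a fused ring, C8 bears a hydrogen and C5 belongs to a fused ring.

Now I look at compound Q, `Cn1cncc1[C@@](O)(c1ccccc1)c1ccc2c[cH:16][n:13](-[c:15]3[cH:10]ccc4cccc[c:11]43)[c:9]2[cH:14]1`. Here the axis is N13-C15, with the indole nitrogen N13 holding a naphthalene at C15. Away from the axis, on the benzene ring of the indole, one carbon bears a hydroxyl group, a phenyl ring and a methylimidazole ring. That carbon is a stereocentre, and the methyl group of the imidazole sits on a ring nitrogen. Of the four atoms beside the axis of compound Q, C11 belongs to a fused ring, C10 bears a hydrogen, C9 belongs to a fused ring and C16 bears a hydrogen.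

Then I reach compound R, `Cc1cn2c(CSCCc3ccccc3)cn[c:22]2[c:21](-[n:24]2[cH:18]cc3ccc[cH:17][c:23]32)[cH:19]1`. The axis is N24-C21. An indole is held through its nitrogen N24, and C21 belongs to an imidazopyridine. That fused pair of rings has a methyl group on its pyridine ring. On its imidazole ring it has a chain that runs from a methylene through sulfur and an ethylene link to a phenyl ring. Around N24-C21 of compound R, C23 belongs to a fused ring, C18 bears a hydrogen, C22 belongs to a fused ring and C19 bears a hydrogen.

Now I think about the motion. In each the step is a turn about the bond between two aromatic rings, through the flat form. I follow the atoms through that form, with my eye on the rim hydrogens. Going through the plane brings C7 of compound P past C8 and C2 past C5. At the saddle point, where C7 of compound P meets C8, H3···H8 is down to 1.71 Å. At the transition state the twist of one ring against the other of compound P comes to 5°; it is about 50° in the first minimum and about 55° in the second minimum.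

I turn the next axis in my head. At the saddle point C9 of compound Q faces C10 and C16 faces C11. Where C9 of compound Q passes C10, H14···H10 closes to 1.71 Å in the transition structure. The twist about N13-C15 of compound Q reads 6° at the transition state, against about 65° in the first minimum and about 65° in the second minimum.

The last axis gets the same treatment. In the flat form of compound R C23 lines up with C19, and C18 with C22. Where C23 of compound R passes C19, the nearest approach is H17···H19 at 1.69 Å. At the transition state the twist about N24-C21 of compound R comes to 3°; it is about 35° in the first minimum and about 35° in the second minimum.

I stop and take stock of the drawings side by side. These molecules differ in more than the groups next to the axis. How do the three barriers rank? The potential was trained to match ωB97M-V with def2-TZVPD. I set the energy scale before I read anything off it. The scale is gas-phase electronic energy, from the first minimum. I read off a barrier of 4.5 kcal/mol for compound R, and I read off a barrier of 11.1 kcal/mol for compound P. Then I find a saddle point 19.7 kcal/mol above the start for compound Q. One starting conformer of each molecule was followed. The end of compound P lies at 0.3 kcal/mol against the start, which counts as level. The second minimum of compound Q sits 1.9 kcal/mol above the first. The end of compound R lies at 0.4 kcal/mol against the start, which counts as level. One transition state was found per molecule, and others may exist. I line the values up one last time. Ranked by rising barrier: compound R, compound P, compound Q.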